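The forecaster could see the drawn structures, the bonds that change, the level, the medium and what was asked. It could see no number of the calculation. I start from the same drawing, and I read it atom by atom: `C1CC1[C:2]([CH:1]=[C:10]=[O:5])=[O:7].C1C[C:4](=[O:9])C1>>C1C[C:4]2(C1)[O:7][C:2](C1CC1)=[CH:1][C:10](=[O:5])[O:9]2`. The step drawn here, read from left to right, is a [4+2] cycloaddition of an alpha-oxoketene with a carbonyl compound to a 1,3-dioxin-4-one. Partner A is `[O:5]=[C:10]=[CH:1][C:2](=[O:7])C1CC1`, which bears C1, C2, O5, O7 and C10, and partner B is `[O:9]=[C:4]1CCC1`, which bears C4 and O9.

In partner A, C10 is the ketene carbon, double-bonded to O5 and to C1. C1 joins C2, and C2 carries the carbonyl oxygen O7 and a cyclopropyl ring. In partner B, C4 is the carbonyl carbon of a four-membered ring, and O9 is its oxygen. On the right, O7-C4 closes and C10-O9 forms. In the drawing C2-C1 rises to a double bond, while O7-C2, C1-C10 and C4-O9 each drop to a single bond. The product holds a new six-membered ring, and the four-membered ring shares one carbon with it. That much I can read. I commit to it.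

Now I turn to what the forecaster made of this. The forecaster reasoned that O7, C2, C1 and C10 would act as a four-atom heterodiene. It reasoned that the carbonyl group of partner B would be the two-atom partner. The forecaster pictured an in-plane pattern of orbitals. It thought that C10 should be strongly electrophilic and that O7 could reach C4 with an in-plane lone pair. It argued that such an arrangement should keep the barrier down. The forecaster expected O9 to push onto C10 at the start. It expected the closure of O7 onto C4 to lag because C4 must pyramidalize. It judged that C10-O9 would be the advanced bond and that O7-C4 would still be long. The forecaster concluded from those two bonds that the transition state would stand at a central position on the path.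

Now I go to the calculation, one item at a time. I need the frame before any energy. The level is B3LYP-D3(BJ)/def2-TZVP//B3LYP-D3(BJ)/def2-SVP in the gas phase and the energies are given in electronic energy, unless something else is named; a barrier is counted from the separated molecules.

How high is the climb? The barrier in electronic energy above the separated molecules in the gas phase, always with the saddle point and the minima on both sides as optimised at B3LYP-D3(BJ)/def2-SVP, comes to 3.9 kcal/mol at B3LYP/6-31G(d), 3.4 kcal/mol at M06-2X/6-311+G(d,p), 2.5 kcal/mol at ωB97M-V/def2-TZVP and 2.0 kcal/mol at B3LYP-D3(BJ)/def2-TZVP. The blind forecast of 12.0 kcal/mol for the barrier in electronic energy above the separated molecules at B3LYP-D3(BJ)/def2-TZVP//B3LYP-D3(BJ)/def2-SVP in the gas phase came out 10.0 kcal/mol too high.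

And the far end of the step? For the whole step I note a reaction energy in electronic energy between the separate, relaxed molecules of the two sides at B3LYP-D3(BJ)/def2-TZVP//B3LYP-D3(BJ)/def2-SVP in the gas phase that comes to -21.9 kcal/mol.

Now the saddle point itself, bond by bond. I take O7-C4 now. The optimised structure has O7-C4 at 2.22 Å at the transition state. The forecast of 2.20 Å for O7-C4 came out 0.02 Å too short, which counts as a hit.

On to the other new bond. The same structure has C10-O9 at 1.93 Å. The forecast of 1.80 Å for C10-O9 came out 0.13 Å too short, which counts as a hit.

I want the end point of both bonds as well. The finished product has O7-C4 at 1.43 Å at the product end of the path and C10-O9 at 1.39 Å.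

Which frontier pair lies closer? The gap from the HOMO of partner B to the LUMO of partner A at B3LYP-D3(BJ)/def2-SVP, 5.1 eV, is smaller than the gap from the HOMO of partner A to the LUMO of partner B at B3LYP-D3(BJ)/def2-SVP, 6.3 eV.

Charge and bond order come next. I fix their meaning. By bond order is meant the Wiberg bond order in the IAO basis, by charge the IAO charge, at B3LYP-D3(BJ)/def2-SVP.

I check the charge on each partner. Partner B has given up 0.14 e of charge at the transition state, and partner A has taken up 0.14 e of charge at the transition state.

Then the two new bonds. The saddle point shows a bond order of 0.15 for O7-C4 at the transition state and a bond order of 0.31 for C10-O9. The chain of partner A has a bond order of 1.21 for C2-C1, a bond order of 1.58 for O7-C2 and a bond order of 1.44 for C1-C10. I also read a bond order of 1.65 for C4-O9 and a bond order of 2.00 for O5-C10.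

How far along the path does that put the structure? O7-C4 has covered 16% of the way to its product bond order, and C10-O9 has covered 32% of the way to its product bond order. On average the two forming bonds stand at 24% of their change in bond order. The pair has a synchronicity of 0.66 at the transition state. The blind forecast that the transition state would be central does not hold: the saddle point is early. This step's reaction energy is better taken from ωB97M-V/def2-TZVP, which on the same geometries gives -28.3 kcal/mol.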